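The reacting atoms of `c1ccc(O[C:8]([CH:5]=[C:4]=[O:7])=[O:6])cc1.C[C:1]#[C:9]C>>C[c:1]1[o:6][c:8](Oc2ccccc2)[cH:5][c:4](=[O:7])[c:9]1C` carry the following groups: C8 bears a phenoxy group and a double bond to O6; C5 bears one hydrogen and links C8 to the ketene carbon C4; C4 bears a double bond to O7; and C1 and C9, the two alkyne carbons, each bear a methyl group. The step drawn here, read from left to right, is a [4+2] cycloaddition of an alpha-oxoketene with an alkyne to a 4H-pyran-4-one. On the left stand two molecules. The first, `[O:7]=[C:4]=[CH:5][C:8](=[O:6])Oc1ccccc1`, is the alpha-oxoketene, a phenyl ester whose carbonyl carbon C8 is joined through C5 to the ketene unit. The second, `C[C:1]#[C:9]C`, is an unbranched alkyne of four carbons, with the same group on each end of its triple bond. On the right stands a single molecule, `C[c:1]1[o:6][c:8](Oc2ccccc2)[cH:5][c:4](=[O:7])[c:9]1C`, which holds a ring of six atoms, five carbons and one oxygen. Two bonds are new on the product side: O6-C1 forms between the former carbonyl oxygen and one alkyne carbon, and C4-C9 forms between the ketene carbon and the other alkyne carbon. No bond is lost outright. The triple bond C1-C9 drops to a double bond, O6-C8 drops to a single bond, C5-C4 drops to a single bond, and C8-C5 rises to a double bond. In the product, O6 lies between C1 and C8, and C4 is a ring carbonyl carbon bearing O7 outside the ring. C1 carries its methyl group next to the ring oxygen, C9 carries its methyl group next to C4, and C8 carries the phenoxy group next to the ring oxygen on the other side. The geometries come from B3LYP-D3(BJ)/def2-SVP and stay the same at both levels; reaction energies are differences between the separate, relaxed molecules of the two sides; the comparison is of electronic energies in the gas phase. From B3LYP-D3(BJ)/def2-SVP to ωB97M-V/def2-TZVP this step's reaction energy goes from -48.1 kcal/mol to -44.1 kcal/mol: the reaction energy shifts by +4.0 kcal/mol. Within the class, over 277 counted steps, the median shift is +6.0 kcal/mol, with eight of ten between +4.5 kcal/mol and +7.2 kcal/mol; among those counted, this step lies under that span. As to a further step of the class, its reaction energy at B3LYP-D3(BJ)/def2-SVP plus 6.0 kcal/mol stands for the one at ωB97M-V/def2-TZVP, give or take 1.5 kcal/mol (how far the span above reaches from its median); the margin is on the shift between the two levels alone, not on how accurate either level is. Worked on this step, -48.1 kcal/mol plus 6.0 kcal/mol makes -42.1 kcal/mol; at ωB97M-V/def2-TZVP the calculation gives -44.1 kcal/mol; the difference, 2.0 kcal/mol, is outside the margin.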